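The question: how high is the barrier of the step `C/[N:4]=[C:8](\c1ccc(-c2c(F)c(F)c(F)c(F)c2F)cc1)[N:6]=[N+:1]=[N-:9]>>C[n:4]1[c:8](-c2ccc(-c3c(F)c(F)c(F)c(F)c3F)cc2)[n:6][n:1][n:9]1`, and on what does the quoted figure depend?

N4-N9 has to be made, and it is the one bond that forms; as drawn, nothing breaks outright. In the reactant, N4 carries the methyl group and is double-bonded to C8. C8 also bears N6 and an aryl ring that has a pentafluorophenyl group on it. N6, N1 and N9 make up the azide chain, with a formal positive charge on N1 and a formal negative charge on N9. N9 is the end of that chain, so joining it to N4 closes a ring. Further bonds change along the way: C8-N6 gains double-bond character, while N4-C8, N6-N1 and N1-N9, all drawn double in the reactant, become bonds of the new aromatic ring. The product contains a five-membered ring of four nitrogens and one carbon, and every atom in it is drawn uncharged.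

As drawn, from left to right, this step is an azide-tetrazole ring closure.

Two matters are open. How high does the energy climb between these two structures? And how far does that figure move with the method and with the continuum placed around the molecule? One saddle point can be quoted as several numbers, each of them correct, so an answer has to say which one it gives.

What follows is electronic energy at ωB97M-V/def2-TZVP on geometries from B3LYP-D3(BJ)/def2-SVP in the gas phase wherever nothing else is named, with each barrier counted from the reactant at its lowest located minimum. For this saddle point the calculation finds a barrier in electronic energy above the reactant at its lowest located minimum at ωB97M-V/def2-TZVP//B3LYP-D3(BJ)/def2-SVP in the gas phase that comes to 13.9 kcal/mol.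

What happens when the structures stay in place and another method supplies the energy? Keeping the structures of the saddle point and of the minima on both sides as B3LYP-D3(BJ)/def2-SVP gave them, the barrier in electronic energy above the reactant at its lowest located minimum in the gas phase is 13.1 kcal/mol at B3LYP-D3(BJ)/def2-SVP, 16.8 kcal/mol at M06-2X/def2-TZVP, 13.9 kcal/mol at PBE0-D3(BJ)/def2-TZVP, 14.2 kcal/mol at ωB97X-D/6-311+G(d,p) and 13.9 kcal/mol at ωB97M-V/def2-TZVP.

Each method can also be put directly beside the one that supplied the geometries. In the first comparison, set against B3LYP-D3(BJ)/def2-SVP, M06-2X/def2-TZVP//B3LYP-D3(BJ)/def2-SVP raises the barrier, counted from the reactant at its lowest located minimum, by 3.7 kcal/mol, both in electronic energy in the gas phase. In a second comparison, set against B3LYP-D3(BJ)/def2-SVP, ωB97X-D/6-311+G(d,p)//B3LYP-D3(BJ)/def2-SVP raises the barrier, counted from the reactant at its lowest located minimum, by 1.1 kcal/mol, both in electronic energy in the gas phase. The third comparison completes the set: set against B3LYP-D3(BJ)/def2-SVP, PBE0-D3(BJ)/def2-TZVP//B3LYP-D3(BJ)/def2-SVP moves the barrier, counted from the reactant at its lowest located minimum, by 0.8 kcal/mol, which counts as about the same, both in electronic energy in the gas phase.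

The surrounding medium comes last. Two solvents and two continuum models make four cases. For the first solvent, going from the gas phase to a conductor-like polarizable continuum model of acetonitrile at B3LYP-D3(BJ)/def2-SVP, in electronic energy, moves the barrier, counted from the reactant at its lowest located minimum, by 0.6 kcal/mol, which counts as about the same, and going from the gas phase to the SMD (solvation model based on density) continuum model of acetonitrile at B3LYP-D3(BJ)/def2-SVP, in electronic energy, lowers the barrier, counted from the reactant at its lowest located minimum, by 1.3 kcal/mol. For the other solvent, going from the gas phase to a conductor-like polarizable continuum model of toluene at B3LYP-D3(BJ)/def2-SVP, in electronic energy, moves the barrier, counted from the reactant at its lowest located minimum, by 0.3 kcal/mol, which counts as about the same, and going from the gas phase to the SMD (solvation model based on density) continuum model of toluene at B3LYP-D3(BJ)/def2-SVP, in electronic energy, moves the barrier, counted from the reactant at its lowest located minimum, by 1.0 kcal/mol, which counts as about the same.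

Where does the step lead? The path ends with a reaction energy in electronic energy between the minima at the two ends of the path at B3LYP-D3(BJ)/def2-SVP in the gas phase that comes to -18.0 kcal/mol. The step has a reaction energy in electronic energy between the minima at the two ends of the path at ωB97M-V/def2-TZVP//B3LYP-D3(BJ)/def2-SVP in the gas phase that comes to -23.1 kcal/mol.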